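The question: for the step `C(c1nccc([c:3]1)OC[CH:9]=[CH2:4])CC(=O)O[C@H]1[C@H]2[C@H]([C@H](O[C@@H]3O[C@@H]([C@H]([C@@H]([C@H]3O)O)O)CO)OC=C2)[C@](C1)(O)C>>C([C@H]1O[C@H]([C@@H]([C@H]([C@@H]1O)O)O)O[C@@H]1OC=C[C@H]2[C@@H](C[C@@](O)(C)[C@@H]12)OC(=O)CCc1[c:3]2c(ccn1)OC[C@@H:9]2[CH2:4])O`, how long is the forming bond at the saddle point, and how high does the barrier lie?

In the reactant, C3 is a pyridine ring carbon with an open valence. Its two ring neighbours bear the ester side chain and the ether oxygen of the allyl group. C9 is the internal alkene carbon of that allyl group, and C4 is its terminal methylene carbon. The bond C9-C3 forms and C4-C9 drops to a single bond, and in the product the open valence sits on C4. The bonds of the ester, the enol ether and the sugar stay as drawn. The change drawn is a closure of a five-membered ring by an aryl radical at an allyl group.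

The forecaster reasoned that an aryl sigma radical was very reactive and that trading a pi bond for a sigma bond would put the transition state early. The forecaster judged the main cost to be geometric, because the short tether through the ether oxygen would have to bring the alkene over the in-plane radical lobe. The barrier should then be set by that geometric cost. The forecaster concluded that the forming bond should be long at an early transition state, and that the tether would keep it from being much longer.

The optimised transition state has C9-C3 measuring 2.29 Å at the saddle. The guess of 2.35 Å for C9-C3 is 0.06 Å longer than the calculated value. The new bond shows a C9-C3 separation of 1.53 Å in the path's last minimum. Across the three structures, the alkene bond shows a C4-C9 length of 1.32 Å at the reactant end of the path, C4-C9 measuring 1.35 Å at the transition state and C4-C9 measuring 1.48 Å at the product end.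

Now the height. Barriers count from the minimum at the start of the path, as gas-phase electronic energy. OrbMol v2 (a neural network potential) provided the geometries and energies. The calculation gives the step a barrier of 2.4 kcal/mol. The blind forecast of 5.0 kcal/mol for the barrier lies 2.6 kcal/mol over the calculated value. For the whole step, the computed figure is a reaction energy of -31.5 kcal/mol, between the two end minima. One starting conformer lies behind the barrier. The potential stands in for ωB97M-V/def2-TZVPD.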